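Let us put the structures on the board: `CNC(=O)[C@H]1C[C@@:8]2(C(=O)OC)[CH:7]=[CH:9][C@@H:5]1[O:6][C:2]2=O>>CNC(=O)[C@H]1C[C:8](C(=O)OC)=[CH:7][CH:9]=[CH:5]1.O=[C:2]=[O:6]`. The forecaster reasoned that the bridge of C2 and O6 would leave as carbon dioxide while the carbocycle would become a conjugated diene. As drawn, from left to right, this step is a retro-Diels-Alder loss of carbon dioxide from the bicyclic adduct of a 2-pyrone and an alkene.

Let us read the drawing slowly. C8 carries the ester group and C5 carries O6. C2 and O6 form a bridge between these two ring carbons. C7 and C9 share the double bond of the six-membered carbocycle, and the methylamide group sits on the ring carbon next to C5. In going to the right side, C8-C2 and C5-O6 break. C8-C7 and C9-C5 rise to double bonds, C7-C9 drops to a single bond, and O6-C2 rises to a double bond.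

Now the forecaster's argument about the two breaking bonds. The forecaster reasoned that the ester group on C8 would delocalize the character developing there, so C8-C2 should lengthen more at the transition state. It reasoned that C5-O6 would be elongated but somewhat less advanced, since O6 should prefer to keep its forming double bond to C2. The forecaster reasoned that the six-membered ring would have to flatten with two bonds partly broken and carbon dioxide only partly formed, and it guessed a barrier on those grounds. The forecaster expected the transition state to sit roughly midway along the coordinate, since the reaction should be strongly exergonic.

Now we go to the calculation, which locates a saddle point with a single imaginary frequency of 538i cm-1. Of the stretching of the two breaking bonds in the imaginary mode, C8-C2 makes up 66%. The path runs in one stage.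

What do the distances look like? Start with the carbon-carbon bond. The reactant has a C8-C2 distance of 1.54 Å at the reactant end of the path, and the optimised saddle point has a C8-C2 distance of 1.83 Å at the transition state. The forecast of 2.30 Å for C8-C2 is 0.47 Å longer than the calculated value.

The carbon-oxygen bond comes next on our board. Here the reactant has a C5-O6 distance of 1.45 Å at the reactant end of the path, and the saddle point has a C5-O6 distance of 2.13 Å at the transition state. The forecast of 2.05 Å for C5-O6 is 0.08 Å shorter than the calculated value and counts as a hit.

Next we turn from distance to bonding. The bond orders are of Wiberg's kind, in the IAO basis and the charges are IAO charges, at B3LYP-D3(BJ)/def2-SVP. The bond order of C8-C2 at the transition state, 0.55, is larger than that of C5-O6, 0.29. The ring carbons carry C8-C7 with a bond order of 1.23 at the transition state, C9-C5 with a bond order of 1.40 and C7-C9 with a bond order of 1.48. The bridge shows O6-C2 with a bond order of 1.51. For O6 the calculation has a charge of -0.34 e on O6 at the reactant end of the path and a charge of -0.43 e on O6 at the transition state.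

Where on the path does this saddle point stand? C8-C2 has made 39% of its change in bond order, and C5-O6 has made 68% of its change in bond order. The blind forecast that C8-C2 would lengthen more and be more advanced than C5-O6 does not hold. The two breaking bonds have made 54% of their change in bond order on average. The blind forecast that the transition state would be central holds: this is a central transition state.

That leaves the energy, which we have kept for the end of the board. Energies are given in free energy (low modes after Grimme, 1 M) at ωB97M-V/def2-TZVP//B3LYP-D3(BJ)/def2-SVP in the gas phase, unless something else is named, and a barrier is counted from the reactant at its lowest located minimum. For the step as a whole the calculation gives a reaction energy in free energy (low modes after Grimme, 1 M) between the separate, relaxed molecules of the two sides at ωB97M-V/def2-TZVP//B3LYP-D3(BJ)/def2-SVP in the gas phase that comes to -19.7 kcal/mol. The climb to the saddle point is a barrier in free energy (low modes after Grimme, 1 M) above the reactant at its lowest located minimum at ωB97M-V/def2-TZVP//B3LYP-D3(BJ)/def2-SVP in the gas phase that comes to 33.5 kcal/mol. The blind forecast of 30.0 kcal/mol for the barrier in free energy (low modes after Grimme, 1 M) above the reactant at its lowest located minimum at ωB97M-V/def2-TZVP//B3LYP-D3(BJ)/def2-SVP in the gas phase lies 3.5 kcal/mol under the calculated value.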